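Two bonds have to be made in `c1ccc([C:6]#[N+:1][S-:5])cc1.C/[CH:8]=[CH:2]/C>>C[C@H:8]1[C:6](c2ccccc2)=[N:1][S:5][C@@H:2]1C`: C6-C8 and S5-C2. In the left-hand partner `[S-:5][N+:1]#[C:6]c1ccccc1`, C6 carries the phenyl ring and is drawn with a triple bond to N1. N1 bears a formal positive charge and is joined to S5, which bears a formal negative charge. In the other partner `C/[CH:8]=[CH:2]/C`, C8 and C2 are the two alkene carbons, each with one methyl group. C6 and S5 are the two ends of the chain of C6, N1 and S5, and C8 and C2 are the two ends of the alkene, so the chain adds across the alkene at both of its ends. C8-C2 drops to a single bond. C6-N1 is drawn triple on the left and double on the right. The product `C[C@H]1SN=C(c2ccccc2)[C@@H]1C` holds a five-membered ring of three carbons, one nitrogen and one sulfur, and it is drawn with no formal charges. The phenyl ring and both methyl groups stay attached to the atoms that carry them on the left.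

The step drawn here, read from left to right, is a 1,3-dipolar cycloaddition of a nitrile sulfide to an alkene.

The drawing leaves open where on the path the transition state lies, how high it stands, and how much energy separates the two ends of the path. For the energies that come next, here the level is B3LYP-D3(BJ)/def2-SVP in the gas phase, energies are told in electronic energy and a barrier is measured from the complex of the two partners, save where something else is named. Throughout, by bond order is meant the Wiberg bond order in the IAO basis.

The atoms to look at on the climb are C6 with C8, and S5 with C2. 26% of the way along the stretch of the path in which the bonds change, the electronic energy at B3LYP-D3(BJ)/def2-SVP in the gas phase lies 13.3 kcal/mol above the complex of the two partners; C6-C8 measures 2.35 Å (bond order 0.19), S5-C2 measures 2.84 Å (0.16).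

Where does the transition state lie? The transition state comes at 34% of the stretch of the path in which the bonds change. How high does it stand? The calculation gives a barrier that comes to 13.9 kcal/mol above the complex of the two partners, in electronic energy at B3LYP-D3(BJ)/def2-SVP in the gas phase. Beside it stands a barrier that comes to 17.4 kcal/mol above the complex of the two partners, in electronic energy at ωB97M-V/def2-TZVP//B3LYP-D3(BJ)/def2-SVP in the gas phase. How far have the forming bonds come at the transition state? At the transition state the two forming bonds stand, on average, at 27% of their change in bond order; under 40% counts as early and over 60% as late, so it is early; the per cent of the stretch measures something else, the place on the way. Along the path the bonds change in one stage.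

Beyond the transition state, the distances C6-C8 and S5-C2 are the ones to read again. 77% of the way along the stretch of the path in which the bonds change, the electronic energy at B3LYP-D3(BJ)/def2-SVP in the gas phase lies 10.0 kcal/mol below the complex of the two partners; C6-C8 measures 1.67 Å (bond order 0.88), S5-C2 measures 2.40 Å (0.73).

The point at 77% of that stretch is not the path's end: its energy stands 26.3 kcal/mol above the minimum at the product end of the path. The step as a whole carries a reaction energy of -36.3 kcal/mol between the minima at the two ends of the path, in electronic energy at B3LYP-D3(BJ)/def2-SVP in the gas phase. With the geometries unchanged, a better level, ωB97M-V/def2-TZVP, gives this step a reaction energy of -45.8 kcal/mol.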